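The ring `COC(=O)[C:4]1=[CH:1][CH:5]=[CH:8]C1` carries a methoxycarbonyl group on C4, and the ring `C[C:4]1=[CH:1][CH:5]=[CH:8]C1` carries a methyl group on the same carbon. Apart from that group the two five-membered rings are alike. Each meets the aldehyde `c1coc(C[CH:7]=[O:6])n1`. With labels on the reacting atoms, the methoxycarbonyl member is `COC(=O)[C:4]1=[CH:1][CH:5]=[CH:8]C1.c1coc(C[CH:7]=[O:6])n1>>COC(=O)[C@@:4]12C[C@@H:8]([CH:5]=[CH:1]1)[C@@H:7](Cc1ncco1)[O:6]2` and the methyl member is `C[C:4]1=[CH:1][CH:5]=[CH:8]C1.c1coc(C[CH:7]=[O:6])n1>>C[C@@:4]12C[C@@H:8]([CH:5]=[CH:1]1)[C@@H:7](Cc1ncco1)[O:6]2`.

Two bonds form in each reaction: C8-C7 joins the ring to the aldehyde carbon, and C4-O6 joins the ring to the aldehyde oxygen. C7-O6 drops to a single bond, as do C1-C4 and C8-C5, and C5-C1 rises to a double bond. The group that varies stands directly on C4, an atom that gains a bond. At the other end of the new connection, C8 carries no such group.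

This leaves three matters open. How high is the barrier with each group on C4? How far has each new bond come at the transition state? What charge does C4 carry there?

The barrier comes first. In what follows, energies are given in electronic energy at ωB97M-V/def2-TZVP//B3LYP-D3(BJ)/def2-SVP in the gas phase and a barrier is counted from the separated molecules, unless something else is named. The calculation tells us that going from the methyl member to the methoxycarbonyl member raises the barrier in electronic energy above the separated molecules at ωB97M-V/def2-TZVP//B3LYP-D3(BJ)/def2-SVP in the gas phase by 7.3 kcal/mol, from 13.3 kcal/mol to 20.6 kcal/mol.

Each member passes through an endo transition state, and in each the reacting atoms form a ring of six atoms. In the methoxycarbonyl member the carbonyl group on C4 is s-trans.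

The varied group stands on C4. The bond to ask about is therefore C4-O6, set beside C8-C7. Here bond orders are Wiberg bond orders in the IAO basis and charges are IAO charges, at B3LYP-D3(BJ)/def2-SVP. Which of the two new bonds has come further in the methyl member? In the optimised structures, at the transition state of the methyl member, C4-O6 is less advanced than C8-C7. And with the methoxycarbonyl group in place? Here C8-C7 is further along than C4-O6 at the transition state of the methoxycarbonyl member.

Now the atom that bears the group. Computed for the two saddle points, the charge on C4 at the transition state of the methyl member, 0.16 e, is more positive than that at the transition state of the methoxycarbonyl member, 0.09 e.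

What about the other measures of the reacting atoms and of the bond changes? On these, the two members are about the same in the mean share of their change in bond order that the two forming bonds have made, the charge on C8, the charge on C7, the charge on O6 and the synchronicity, all at the transition state. As for the position of the saddle point along the path, the transition state is central in both members.

Where does each step end? At the far side of the path, the reaction energy in electronic energy between the separate, relaxed molecules of the two sides at ωB97M-V/def2-TZVP//B3LYP-D3(BJ)/def2-SVP in the gas phase for the methyl member, -16.6 kcal/mol, is lower than that for the methoxycarbonyl member, -9.7 kcal/mol.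

What of the two barriers at the level of the geometries themselves? There the barrier in electronic energy above the separated molecules at B3LYP-D3(BJ)/def2-SVP in the gas phase for the methyl member, 9.8 kcal/mol, is lower than that for the methoxycarbonyl member, 16.7 kcal/mol.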